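Question: for the closure `CC(C)(C)[C:6]#[N+:9][N-:8]/[C:2](C)=[N:4]/C1CC1>>CC(C)(C)[c:6]1[n:4](C2CC2)[c:2](C)[n:8][n:9]1`, how high is the barrier, and how far does that number differ from level to level?

Answer: One bond has to be made, C6-N4, and the drawing shows none that has to be broken. In the reactant, C6 carries the tert-butyl group and is triple-bonded to N9, which bears the formal positive charge. N8 bears the formal negative charge and is joined to C2; C2 carries the methyl group and is double-bonded to N4, and N4 carries the cyclopropyl group. The new bond joins the two ends of this chain, so a five-membered ring of C6, N4, C2, N8 and N9 closes. The step drawn here, read from left to right, is a ring closure of an N-imidoyl nitrile imine to a 4H-1,2,4-triazole. In the drawn product, N8-C2 gains double-bond character, C6-N9 drops from a triple to a double bond and C2-N4 drops to a single bond, and no formal charge remains.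

The saddle point and the minima on both sides were optimised at B3LYP-D3(BJ)/def2-SVP. The two other levels, B3LYP/6-31G(d) and M06-2X/6-31G(d), are single points on those structures. What does going to each of them do to the barrier? And what barrier stands at each level?

The setting, unless another is named: electronic energy, B3LYP-D3(BJ)/def2-SVP, the gas phase, with a barrier measured from the reactant at its lowest located minimum. Taking the two other levels in the order just named, going from B3LYP-D3(BJ)/def2-SVP to B3LYP/6-31G(d)//B3LYP-D3(BJ)/def2-SVP, in electronic energy in the gas phase, raises the barrier, counted from the reactant at its lowest located minimum, by 1.1 kcal/mol. For the second of them, going from B3LYP-D3(BJ)/def2-SVP to M06-2X/6-31G(d)//B3LYP-D3(BJ)/def2-SVP, in electronic energy in the gas phase, moves the barrier, counted from the reactant at its lowest located minimum, by 0.1 kcal/mol: the two values count as about the same. For the ring closure itself, one set of structures, the saddle point and the minima on both sides as optimised at B3LYP-D3(BJ)/def2-SVP, gives a barrier in electronic energy above the reactant at its lowest located minimum in the gas phase of 4.3 kcal/mol at B3LYP-D3(BJ)/def2-SVP, 5.4 kcal/mol at B3LYP/6-31G(d) and 4.4 kcal/mol at M06-2X/6-31G(d).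

What remains is the energy of the whole closure, from the open chain to the ring. The closure has a reaction energy that comes to -50.8 kcal/mol in electronic energy between the reactant and the product, each at its lowest located minimum at B3LYP-D3(BJ)/def2-SVP in the gas phase. Next comes a reaction energy that comes to -48.0 kcal/mol in electronic energy between the reactant and the product, each at its lowest located minimum at B3LYP/6-31G(d)//B3LYP-D3(BJ)/def2-SVP in the gas phase. Last comes a reaction energy that comes to -59.0 kcal/mol in electronic energy between the reactant and the product, each at its lowest located minimum at M06-2X/6-31G(d)//B3LYP-D3(BJ)/def2-SVP in the gas phase.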